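Which bonds have to be made and broken in `c1coc(/[CH:5]=[CH:1]/[CH:3]=[CH:8]\[CH:2]=[CH2:6])n1>>c1coc([C@H:5]2[CH2:6][CH:2]=[CH:8][CH:3]=[CH:1]2)n1`?

The step drawn here, read from left to right, is a 6 pi electrocyclic ring closure.

What is the starting molecule? It is an open chain of six carbons with an oxazole ring on one end. Counted from the ring, the chain runs C5, C1, C3, C8, C2, C6. The chain's three double bonds are C1-C5, C8-C3 and C6-C2, and the links between them, C3-C1 and C2-C8, are single bonds.

What sits on the reacting atoms? C6 is a terminal methylene carbon with two hydrogens. C5, at the other end of the chain, bears one hydrogen and the oxazole ring, attached through the ring carbon that lies between oxygen and nitrogen. C1, C3, C8 and C2 each bear one hydrogen and no further group. C8-C3 is drawn cis, with C1 and C2 on the same side of it. C1-C5 is drawn trans, with C3 and the oxazole ring on opposite sides of it.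

Which bond is new? C6-C5 forms and joins the two ends of the chain, so a six-membered carbon ring closes. No bond of the reactant breaks.

What becomes of the other five bonds? C1-C5 drops to a single bond, C8-C3 drops to a single bond and C6-C2 drops to a single bond. C3-C1 rises to a double bond and C2-C8 rises to a double bond.

What is new in the product? It is a cyclohexadiene with the oxazole ring on a saturated ring carbon. C5 is now a stereocentre, bearing one hydrogen, the oxazole ring, C6 and C1, and one configuration is drawn. C6 is now a ring methylene carbon.

B3LYP-D3(BJ)/def2-SVP for energies, geometries and harmonic frequencies alike, an ideal gas at 298.15 K and 1 atm; in this class one molecule passes through the saddle point, and barriers count from the reactant at its lowest located minimum. From electronic to Gibbs free energy a barrier adds three changes: zero-point energy, thermal enthalpy, and entropy times minus the temperature. In electronic energy 29.0 kcal/mol, in free energy 29.7 kcal/mol: this reaction's correction comes to +0.7 kcal/mol. The entropy term alone comes to +1.6 kcal/mol: a single molecule keeps its translation and nearly all its rotation on the way to the saddle point. 173 reactions counted for the class: a median correction of +0.8 kcal/mol, four in five between 0.0 kcal/mol and +1.3 kcal/mol; here it lies inside that range. Adding 0.8 kcal/mol to the electronic barrier of each of these reactions gave the one in free energy to within 0.8 kcal/mol in at least four cases in five: the margin to keep. This reaction's own sum, 29.8 kcal/mol, misses the computed 29.7 kcal/mol by 0.1 kcal/mol: inside the margin.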